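`O(C)c1c([c:11]([c:4]([cH:1]c1)-[c:2]1[cH:10]c([n:3][n:6]1-[c:8]1[cH:12]cc(OC)cc1)-c1ccccc1)[OH:7])OC`

Every bond stays in place on both sides of this step, and the start and the end are drawn alike: a pyrazole with a methoxyphenyl ring on N6, a phenyl ring on the carbon next to C10, and on C2 a phenol ring carrying methoxy groups beside its hydroxy group. Here is the molecule on our board: `O(C)c1c([c:11]([c:4]([cH:1]c1)-[c:2]1[cH:10]c([n:3][n:6]1-[c:8]1[cH:12]cc(OC)cc1)-c1ccccc1)[OH:7])OC`. The moving part is C2-C4, the bond that joins the pyrazole to the phenol. What happens here is the passage of two linked aromatic rings through a common plane. All the numbers we write up today come from a single source. The neural network potential OrbMol v2 gave the energies and geometries. Next to the axis, C11 bears a hydroxy group, C1 bears a hydrogen, N6 bears an aryl ring and C10 bears a hydrogen. Going through the plane brings N6 past C1 and C10 past C11.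

The forecaster saw only the drawing and the motion, and read the phenol as having a small side at C1 and a larger side at C11. The pyrazole looked uneven too, with the bulky methoxyphenyl ring on N6 sitting directly beside the moving bond. The forecaster reasoned that this crowding outweighed the conjugation favouring flatness, while the outward splay of the pyrazole substituents eased it enough to leave a clearly twisted minimum, short of perpendicular. The hydroxyl hydrogen was pictured pointing at the adjacent methoxy oxygen or leaning over the face of the aryl ring on N6, weak contacts that might help fix the starting shape. In the flat form, H1 passing C8 was judged the main penalty, softened by the aryl ring on N6 turning and bending away, and O7 passing H10 was taken as a mild contact, perhaps even slightly attractive. Regained conjugation was thought to offset part of the strain, though any hydroxyl contact with the aryl face was lost. Angle widening at C2 and C4 was expected to relieve still more, leaving a moderate barrier.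

Now we put the calculation beside that forecast. The potential aims to copy ωB97M-V/def2-TZVPD. We need a reference before we write any energy. Barriers count from the starting minimum, as gas-phase electronic energy. The turn crosses a 4.1 kcal/mol barrier. One starting conformer lies behind the barrier. On the barrier the forecaster gave 7.0 kcal/mol, which is 2.9 kcal/mol too high. End minus start is 0.1 kcal/mol, too little to call one the lower.

How far does the bond travel? The angle between the two ring planes goes from about 50° in the first minimum to 0° in the transition state and to about 50° in the second minimum. On the twist at the start the forecaster named 55°, which is about 5° too wide. The torsion angle N6-C2-C4-C11 measures 180° at the saddle point. Which atoms meet at the top of the climb? On the edge where N6 faces C1, the closest contact at the saddle point is C8···H1 at 2.29 Å. At the transition state, where C10 meets C11, H10···O7 is down to 2.19 Å. The angle N6-C2-C4 reads 126° at the saddle, against 123° in the first minimum and 124° in the second minimum. Does the ring on N6 sit still during all this? The group joined through C8-N6 turns as well. We mark the limit of our board before we put the pen down. The passage with N6 facing C11 was not computed.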